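The bonds to break and make, by atom label, come straight off `C[n:1]1[n:2][n:4][c:9](-c2ccncc2)[n:3]1>>C[N-:1][N+:3]#[C:9]c1ccncc1.[N:2]#[N:4]`: C9-N4 and N1-N2 break, and no two atoms that start apart become bonded. The step drawn here, read from left to right, is a loss of dinitrogen from a 2,5-disubstituted tetrazole to a nitrile imine. The reactant `C[n:1]1[n:2][n:4][c:9](-c2ccncc2)[n:3]1` is a five-membered ring of four nitrogens and one carbon, joined in the order N1, N2, N4, C9, N3 and back to N1. N1 carries the methyl group. C9 carries a pyridine ring, bonded through the carbon opposite the pyridine nitrogen. N2, N3 and N4 carry no substituent. Cutting C9-N4 and N1-N2 opens the ring at two places and takes out the neighbouring pair N2 and N4 as dinitrogen, `[N:2]#[N:4]`, with N2-N4 drawn as a triple bond. What is new in the open-chain product `C[N-:1][N+:3]#[C:9]c1ccncc1` is the triple bond C9-N3, a positive charge on N3 and a negative charge on N1. Both barriers are electronic energies in the gas phase, counted from the minimum at the reactant end of the path, on geometries from B3LYP-D3(BJ)/def2-SVP. At M06-2X/def2-TZVP this step's barrier is 50.9 kcal/mol, at ωB97M-V/def2-TZVP 52.2 kcal/mol: a move by +1.3 kcal/mol. The 64 steps of its class computed alike show +1.3 kcal/mol in the median for that change, eight of ten between +0.8 kcal/mol and +1.4 kcal/mol: this step lies inside that span. What carries over to a next step computed alike is the barrier at M06-2X/def2-TZVP plus the class's median, with an allowance of 0.5 kcal/mol, as an estimate of the barrier at ωB97M-V/def2-TZVP: in the class itself that held for eight of ten or more of the steps. If nothing is added, this step's barrier at M06-2X/def2-TZVP is 1.3 kcal/mol off the one at ωB97M-V/def2-TZVP; the class's median added gives a sum of 52.2 kcal/mol, 0.0 kcal/mol away: within the allowance. This step is itself among the 64 steps counted.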